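`CCC(=O)[C@H:6]([CH:7]=[CH2:3])[N+:4](C)(C)[O-:5]>>CCC(=O)/[CH:6]=[CH:7]/[CH2:3][O:5][N:4](C)C`

`CC(C)[C@H:6]([CH:7]=[CH2:3])[N+:4](C)(C)[O-:5]>>CC(C)/[CH:6]=[CH:7]/[CH2:3][O:5][N:4](C)C`

As drawn, from left to right, either reaction is a [2,3]-Meisenheimer rearrangement of an allylic amine oxide.

Both reactions share one reacting framework: in the propanoyl member as in the isopropyl member, the reactant has a nitrogen, N4, with a formal positive charge, bonded to two methyl groups, to the oxygen O5 with its formal negative charge, and to the stereocentre C6. C6 also carries one hydrogen and a vinyl group, whose inner carbon is C7 and whose terminal methylene carbon is C3. In the same step of each reaction, the C3-O5 bond forms and the C6-N4 bond breaks. C7-C6 rises to a double bond, and C3-C7 drops to a single bond. The nitrogen-oxygen bond stays in place. The one group that is changed sits directly on C6, a reacting atom: the propanoyl member has there a carbonyl carbon bearing an ethyl group, and the isopropyl member a methine carbon bearing two methyl groups. Each product is a neutral open chain in which the dimethylamino nitrogen N4 is bonded to O5 and O5 to C3. C3 is attached to the alkene carbon C7, and the changed group stands on C6, trans to C3 across the double bond.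

Two barriers that lie 1.0 kcal/mol or less apart count as too close to call; one set of geometries, from the gas phase, serves both media; the kind of energy and the level stay the same throughout: electronic energy, at B3LYP-D3(BJ)/def2-SVP; a barrier means, for both members, the height above the reactant at its lowest located minimum.

The barriers in the gas phase are 8.8 kcal/mol for the propanoyl member and 10.8 kcal/mol for the isopropyl member; between the two lies a gap of 2.0 kcal/mol, the propanoyl member being the lower.

The propanoyl member comes to a barrier of 10.6 kcal/mol in a conductor-like polarizable continuum model of acetonitrile, the isopropyl member to one of 13.9 kcal/mol, a gap of 3.3 kcal/mol with the propanoyl member as the lower.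

The change from the gas phase to the conductor-like model of acetonitrile moves the propanoyl member's barrier by +1.8 kcal/mol and the isopropyl member's by +3.1 kcal/mol; with its sign, as the isopropyl member's barrier less the propanoyl member's, the gap reads +2.0 kcal/mol and then +3.3 kcal/mol: a move of 1.3 kcal/mol.

Over 128 counted pairs, made of 81 reactions of this class, the median size of a barrier's move is 4.5 kcal/mol, that of a gap's move 0.8 kcal/mol; 1.3 kcal/mol or less is the move of eight gaps in ten; of the 64 pairs whose gap is called in the gas phase, the order in the conductor-like model of acetonitrile is the same in 56, the reverse in none and too close to call in 8; the class's count takes in this pair too.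

When a further pair of the class is taken up, the estimate of the gap in the conductor-like model of acetonitrile is the gap in the gas phase, to within 1.3 kcal/mol in eight cases of ten; the barriers themselves move at least twice as far: 4.5 kcal/mol in the median against 0.8 kcal/mol; the 1.3 kcal/mol comes from the spread of the gaps' moves and says nothing of the error of the continuum model.

The gap of this pair moves by 1.3 kcal/mol, which lies within the 1.3 kcal/mol that covers eight cases of ten; the order of the two holds, with the propanoyl member the lower in the gas phase as in the conductor-like model of acetonitrile.

How often such an estimate holds was counted on some computed cases of the class; for further cases it may hold less often.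

Outside that comparison, on the same geometries, the more reliable ωB97M-V/def2-TZVP gives gas-phase barriers of 18.3 kcal/mol for the propanoyl member and 20.1 kcal/mol for the isopropyl member.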